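`CS[C:6](=[S:2])[O:3][CH2:9][CH2:5]c1cccc(C#N)c1`

On C6 of `CS[C:6](=[S:2])[O:3][CH2:9][CH2:5]c1cccc(C#N)c1` sit a doubly bonded sulfur, S2, a methylthio group and O3. O3 is bonded to the methylene carbon C9, and C9 is bonded to C5, which bears H5 and a benzene ring with a cyano group in the meta position. The step as drawn is `CS[C:6](=[S:2])[O:3][CH2:9][CH2:5]c1cccc(C#N)c1>>CS[C:6]([SH:2])=[O:3].N#Cc1cccc([CH:5]=[CH2:9])c1`. As drawn, from left to right, this step is a Chugaev elimination.

Which bonds must change? H5-S2 forms, and H5-C5 and C9-O3 break. C5-C9 rises to a double bond, O3-C6 rises to a double bond, and C6-S2 drops to a single bond. The atoms S2, C6, O3, C9, C5 and H5 form a ring of six atoms at the transition state.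

What should one expect from these structures? The forecaster pictured S2 reaching for H5 in a cyclic transition state. It reasoned that no intermediate would form, so that the path would run in a single stage. It expected the transfer of H5 to set the pace of the bond changes, with H5-C5 changing before H5-S2. In the forecaster's view the ring would be balanced between reactant and product, and the transition state should be central. The forecaster reasoned that the aryl ring on C5 would conjugate with the new double bond. It thought the cyano group would make H5 more acidic, and it expected both groups to bring the barrier down.

How many stages does the path have? The blind forecast that the path would run in one stage holds: the path has a single stage.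

For the numbers that come, the level is B3LYP-D3(BJ)/def2-SVP in the gas phase, the energies are given in electronic energy and a barrier is counted from the minimum at the reactant end of the path, unless something else is named. Bond orders are Wiberg bond orders in the IAO basis. Look first at H5 between C5 and S2, and at C9-O3. At 2% of the stretch of the path in which the bonds change, the electronic energy at B3LYP-D3(BJ)/def2-SVP in the gas phase is 19.6 kcal/mol above the minimum at the reactant end of the path, with H5-S2 at 2.23 Å (bond order 0.05), H5-C5 at 1.10 Å (0.87), C9-O3 at 1.52 Å (0.86).

Where does the transition state lie? The transition state comes at 50% of the stretch of the path in which the bonds change. The blind forecast that the transition state would be central holds: the three forming and breaking bonds have made 47% of their change in bond order at the transition state, on average: by that measure (under 40% early, over 60% late) it is central; where it lies on the way, in per cent of the stretch, is another measure.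

How high does it stand? The calculation gives a barrier of 44.6 kcal/mol above the minimum at the reactant end of the path, in electronic energy at ωB97M-V/def2-TZVP//B3LYP-D3(BJ)/def2-SVP in the gas phase. Beside it stands a barrier of 39.2 kcal/mol above the minimum at the reactant end of the path, in electronic energy at B3LYP-D3(BJ)/def2-SVP in the gas phase. The blind forecast of 33.0 kcal/mol for the barrier in electronic energy above the minimum at the reactant end of the path at B3LYP-D3(BJ)/def2-SVP in the gas phase lies 6.2 kcal/mol under the calculated value.

Do H5-C5, H5-S2 and C9-O3 change one after the other? C9-O3 reaches half of its change at 46% of the stretch of the path in which the bonds change, H5-C5 reaches half of its change at 53% of that stretch, and H5-S2 reaches half of its change at 54% of that stretch. C9-O3 is further along than H5-C5 at the transition state. The forecaster's guess that the transfer of H5 would set the pace does not hold: the breaking of C9-O3 leads. On the sequence at H5, the blind forecast that H5-C5 would change before H5-S2 along the path stays open: the calculation does not settle it.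

Now the former H5 on S2, and C9-O3 once more. At 99% of the stretch of the path in which the bonds change, the electronic energy at B3LYP-D3(BJ)/def2-SVP in the gas phase is 19.4 kcal/mol above the minimum at the reactant end of the path, with H5-S2 at 1.35 Å (bond order 0.91), H5-C5 at 1.97 Å (0.04), C9-O3 at 2.35 Å (0.05). From the point at 99% of that stretch the energy has 14.2 kcal/mol yet to fall to the minimum at the product end of the path. The calculation puts the whole step at a reaction energy of 5.2 kcal/mol between the minima at the two ends of the path, in electronic energy at B3LYP-D3(BJ)/def2-SVP in the gas phase.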